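`C[C@:3]1([C:9](=O)C(F)(F)F)[CH:8]=[CH:2][CH:7]=[CH:6]1`

Study notes, so I can rebuild this later from the drawing. C3 is the busy ring carbon: it carries a methyl group and an acyl group, bonded through the carbonyl carbon C9, with a trifluoromethyl group at the far end of that acyl group. The step as drawn: `C[C@:3]1([C:9](=O)C(F)(F)F)[CH:8]=[CH:2][CH:7]=[CH:6]1>>C[C:3]1=[CH:6][CH:7]=[CH:2][C@@H:8]1[C:9](=O)C(F)(F)F`.

Reading the left side, the ring has five carbons: C3, C8, C2, C7 and C6. C8 and C6 are the two ring neighbours of C3, and each carries one hydrogen. C2 and C7 complete the ring, also with one hydrogen each. On the right, the methyl group still sits on C3, while the acyl group sits on C8, next door, and C8 keeps its hydrogen. The carbonyl and the trifluoromethyl group are drawn alike on both sides.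

So one bond forms and one breaks: C9-C8 forms and C9-C3 breaks. The ring bonds reshuffle as well. C3-C6 rises to a double bond, and so does C2-C7. C8-C2 drops to a single bond, as does C7-C6.

The step drawn here, read from left to right, is a [1,5]-sigmatropic shift of an acyl group around a cyclopentadiene ring.

What is open: how high is the barrier for taking C9 from C3 over to C8, how far does that number differ from level to level, and what separates the two sides in energy?

The saddle point and the minima on both sides were optimised at B3LYP-D3(BJ)/def2-SVP in gas phase, and every other level here is a single point on those structures. Barriers are counted from the reactant at its lowest located minimum; unless something else is named they are given in electronic energy, in the gas phase, at B3LYP-D3(BJ)/def2-SVP.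

Now the shifts, one functional after another. Going from B3LYP-D3(BJ)/def2-SVP to B3LYP/6-31G(d)//B3LYP-D3(BJ)/def2-SVP, in electronic energy in the gas phase, moves the barrier, counted from the reactant at its lowest located minimum, by 0.8 kcal/mol, which counts as about the same. Next level, with the dispersion term on that basis set: going from B3LYP-D3(BJ)/def2-SVP to B3LYP-D3(BJ)/6-31G(d)//B3LYP-D3(BJ)/def2-SVP, in electronic energy in the gas phase, moves the barrier, counted from the reactant at its lowest located minimum, by 0.2 kcal/mol, which counts as about the same. Then a new functional on the same basis set: going from B3LYP-D3(BJ)/def2-SVP to M06-2X/6-31G(d)//B3LYP-D3(BJ)/def2-SVP, in electronic energy in the gas phase, moves the barrier, counted from the reactant at its lowest located minimum, by 0.2 kcal/mol, which counts as about the same. Keeping that functional, the basis set changes: going from B3LYP-D3(BJ)/def2-SVP to M06-2X/def2-TZVP//B3LYP-D3(BJ)/def2-SVP, in electronic energy in the gas phase, moves the barrier, counted from the reactant at its lowest located minimum, by 0.8 kcal/mol, which counts as about the same. The final level brings its own functional and its own basis set: going from B3LYP-D3(BJ)/def2-SVP to ωB97X-D/6-311+G(d,p)//B3LYP-D3(BJ)/def2-SVP, in electronic energy in the gas phase, raises the barrier, counted from the reactant at its lowest located minimum, by 1.7 kcal/mol.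

And the barriers themselves, in that order? Keeping the structures of the saddle point and of the minima on both sides as B3LYP-D3(BJ)/def2-SVP gave them, the barrier in electronic energy above the reactant at its lowest located minimum in the gas phase is 21.4 kcal/mol at B3LYP-D3(BJ)/def2-SVP, 20.7 kcal/mol at B3LYP/6-31G(d), 21.2 kcal/mol at B3LYP-D3(BJ)/6-31G(d), 21.6 kcal/mol at M06-2X/6-31G(d), 22.2 kcal/mol at M06-2X/def2-TZVP and 23.2 kcal/mol at ωB97X-D/6-311+G(d,p).

What about the two ends of the step, the acyl group on C3 against the acyl group on C8? The calculation has a -3.2 kcal/mol reaction energy in electronic energy between the separate, relaxed molecules of the two sides at B3LYP-D3(BJ)/def2-SVP in the gas phase. The remaining levels go in the order used for the barriers. Opening that series is a -3.8 kcal/mol reaction energy in electronic energy between the separate, relaxed molecules of the two sides at B3LYP/6-31G(d)//B3LYP-D3(BJ)/def2-SVP in the gas phase. Next comes a -3.1 kcal/mol reaction energy in electronic energy between the separate, relaxed molecules of the two sides at B3LYP-D3(BJ)/6-31G(d)//B3LYP-D3(BJ)/def2-SVP in the gas phase. Then there is a -2.2 kcal/mol reaction energy in electronic energy between the separate, relaxed molecules of the two sides at M06-2X/6-31G(d)//B3LYP-D3(BJ)/def2-SVP in the gas phase. The basis set change brings a -2.6 kcal/mol reaction energy in electronic energy between the separate, relaxed molecules of the two sides at M06-2X/def2-TZVP//B3LYP-D3(BJ)/def2-SVP in the gas phase. The series closes with a -3.1 kcal/mol reaction energy in electronic energy between the separate, relaxed molecules of the two sides at ωB97X-D/6-311+G(d,p)//B3LYP-D3(BJ)/def2-SVP in the gas phase.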